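When a boron-hydrogen bond crosses an alkyne, which of the two new bonds to carbon is further along at the transition state?

Start with the drawing: `c1cc(C[C:3]#[CH:2])co1.C1CO[BH:7]O1>>c1cc(C[C:3](=[CH2:2])[B:7]2OCCO2)co1`

The step drawn here, read from left to right, is a hydroboration of an alkyne by a free monomeric borane, boron and hydrogen adding to one side over four centres.

Partner A is `[CH:2]#[C:3]Cc1ccoc1`, which bears C2 and C3, and partner B is `[BH:7]1OCCO1`, which bears B7 and H7.

Each partner holds a five-membered ring with oxygen in it. On partner A, C2 is the end carbon and still carries its own hydrogen, while C3 carries the methylene group that links the alkyne to the ring. On partner B, B7 is bonded to two ring oxygens and to H7. Two bonds form, C3-B7 and C2-H7, and one breaks, B7-H7. C3-C2 is triple on the left and double on the right. Boron ends up on the inner carbon and H7 on the end carbon.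

Open questions for later me: how long are these bonds at the saddle point, how far has each one come, which partner gives electrons, and what does it cost to bend each partner into shape?

Geometry comes next. The optimised saddle point has 1.74 Å for C3-B7 and 1.67 Å for C2-H7 and 1.28 Å for B7-H7 at the transition state. For the breaking bond, the starting value is B7-H7 at 1.20 Å at the reactant end of the path. For the forming bonds, the final values are C3-B7 at 1.56 Å at the product end of the path and C2-H7 at 1.09 Å.

Lengths alone leave progress open, so bond orders come in here. Charges are IAO charges and bond orders are Wiberg bond orders in the IAO basis, at B3LYP-D3(BJ)/def2-SVP. C3-B7 has made 54% of its change in bond order at the transition state, and C2-H7 has made 20% of its change in bond order. B7-H7 has made 34% of its change in bond order. That settles the opening question: C3-B7 is further along than C2-H7 at the transition state.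

Where does the saddle point lie between the two ends? On average the three forming and breaking bonds stand at 36% of their change in bond order at the transition state, and this is an early transition state. The path has a single stage.

What moves in the crossing itself? The saddle point has a single imaginary frequency of 661i cm-1, and C2-H7 makes up 81% of the stretching of the three forming and breaking bonds in the imaginary mode.

Now the electrons. Partner A has given up 0.21 e of charge at the transition state, and partner B has taken up 0.21 e of charge at the transition state. On the alkyne, C2 carries a charge of -0.24 e on C2 at the reactant end of the path, and then a charge of -0.08 e on C2 at the transition state. For the orbitals, the gap from the HOMO of partner B to the LUMO of partner A at B3LYP-D3(BJ)/def2-SVP, 7.9 eV, is larger than the gap from the HOMO of partner A to the LUMO of partner B at B3LYP-D3(BJ)/def2-SVP, 7.2 eV.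

Energies last. The setting, unless another is named: electronic energy, B3LYP-D3(BJ)/def2-TZVP//B3LYP-D3(BJ)/def2-SVP, the gas phase, with a barrier measured from the separated molecules.

How high is the climb? The calculation gives a barrier of 35.8 kcal/mol at B3LYP-D3(BJ)/def2-TZVP//B3LYP-D3(BJ)/def2-SVP in the gas phase, in electronic energy, above the separated molecules.

And the cost of bending each partner? At the smaller basis, the 7.2 kcal/mol of electronic energy to distort partner A, the 30.3 kcal/mol of electronic energy to distort partner B and the electronic interaction energy of -7.2 kcal/mol between them add up to the barrier of 30.3 kcal/mol in electronic energy above the separated molecules at B3LYP-D3(BJ)/def2-SVP in the gas phase.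

Where does the step end? The final figure is a reaction energy of -48.5 kcal/mol at B3LYP-D3(BJ)/def2-TZVP//B3LYP-D3(BJ)/def2-SVP in the gas phase, in electronic energy, between the separate, relaxed molecules of the two sides.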